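The bonds to be made and broken can be read off `CC(C)(C)O[C:9]([C:2](=[OH+])[CH:1]=[CH2:7])=[CH2:5]>>CC(C)(C)O[C:9]1=[C:2](O)[CH+:1][CH2:7][CH2:5]1`. C7-C5 forms. C7-C1 drops to a single bond, and C9-C5 drops to a single bond.

Start with the left-hand structure as a synthetic chemist reads it. C2 is a carbonyl carbon with a proton on its oxygen, so the plus charge is drawn on that oxygen. C2 carries two vinyl arms. One arm is plain: C1 bears a hydrogen and is double-bonded to the methylene end C7. In the other arm, C9 is double-bonded to the methylene end C5, and C9 also carries the tert-butoxy group through its oxygen. This is a protonated divinyl ketone, the starting point of a Nazarov ring closure. The two methylene ends, C7 and C5, are the atoms that have to meet.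

Now the right-hand structure. C7 and C5 are joined, and the ring holds five carbons: C9, C2, C1, C7 and C5. The oxygen on C2 is drawn as a neutral hydroxyl group. The plus charge is drawn on C1, which keeps its one hydrogen and is bonded to C2 and C7. C9 keeps the tert-butoxy group, and a ring double bond is drawn between C9 and C2. So the drawn charge starts on oxygen and ends on carbon. The tert-butyl group stays out of the list of changing bonds: no bond to it is made or lost. How high is the pass between these two structures?

Energies are electronic, at B3LYP-D3(BJ)/def2-SVP; the barrier is counted from the minimum at the reactant end of the path; each number in a solvent rests on single points at the gas-phase geometries and is set against the gas phase; 0.5 kcal/mol or less counts as about the same. The ring closure has a barrier of 8.4 kcal/mol in the gas phase. The conductor-like model raises the barrier by 1.1 kcal/mol in acetonitrile and raises it by 0.6 kcal/mol in toluene. SMD raises the barrier by 0.2 kcal/mol in acetonitrile and lowers it by 0.1 kcal/mol in toluene: both count as about the same as in the gas phase. For acetonitrile SMD leaves the barrier 0.9 kcal/mol below the conductor-like model's, the larger of the two gaps between the models. By charge is meant the IAO charge. The labelled atoms are the carbons C1, C2, C5, C7 and C9 as drawn: C7-C5 forms, and C7-C1 and C9-C5 each drop to a single bond. The labelled atoms bear about as much charge, whatever its sign, at the transition state as at the reactant end of the path: within 0.10 e. Of every 100 of the 8,461 steps computed alike whose labelled atoms bear about as much charge, signs aside, at the transition state, within 0.10 e, acetonitrile in the conductor-like model lowers the barrier in 54, leaves it about the same in 33 and raises it in 13: this step is one of the 13 with the higher barrier; in SMD acetonitrile leaves this step's barrier about the same.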